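Bonds to make and break in `C#[C:9]/[C:7](=[C:5](/N)O)[NH2:1]>>C#[C:9][C:5](N)(O)[C-:7]=[NH2+:1]`: C5-C9 forms and C7-C9 breaks. Steps of two public data sets, computed anew, with the same pattern of forming, breaking and order-changing bonds between the same elements make up its class.

Start with the reactant, an open-chain alkene whose double bond joins C5 and C7. C7 carries the amino nitrogen N1 and the ethynyl group, attached through C9. C5 carries an amino group and a hydroxyl group, and both stay on C5 through the step. Neither drawn structure holds a ring. The step is an isomerisation: both sides have the same atoms, and no partner comes in.

The ethynyl group is the one group that changes place. C9 starts on C7 and ends on C5, the neighbouring carbon. C9 keeps its triple bond to the terminal carbon, and that terminal carbon keeps its hydrogen. No hydrogen changes place anywhere in the step, and N1 has two hydrogens on both sides. Two further bonds change as well. C5-C7 drops to a single bond. C7-N1 rises to a double bond. At the saddle point, C5, C7 and C9 form a three-membered ring, and C7-N1 lies outside that ring.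

What is new in the product: C5 is now a saturated carbon with four single bonds, to C9, C7, the amino nitrogen and the hydroxyl oxygen. C7 has two neighbours, C5 and N1, and as drawn it bears a formal negative charge. N1 bears a formal positive charge, and the molecule as a whole is neutral, as the reactant is.

Both barriers are electronic energies in the gas phase, counted from the minimum at the reactant end of the path, on geometries from B3LYP-D3(BJ)/def2-SVP. This step's barrier reads 73.9 kcal/mol at M06-2X/def2-TZVP and 73.4 kcal/mol at ωB97M-V/def2-TZVP, a move by -0.5 kcal/mol. Eight of ten of the 116 steps of its class computed alike show a move between -1.1 kcal/mol and +0.6 kcal/mol, with a median of -0.3 kcal/mol: this step lies inside that span. A small median move, -0.3 kcal/mol: what counts on a next step of this class computed alike is the allowance, 0.9 kcal/mol around the barrier at M06-2X/def2-TZVP with the median added: it held in eight of ten or more of these steps. This step's own sum, 73.6 kcal/mol, misses its barrier at ωB97M-V/def2-TZVP by 0.2 kcal/mol: within the allowance; without the median added the miss is 0.5 kcal/mol; this step is itself among the 116 steps counted.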